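Which bonds have to break, and which change their order, in `CC[C:4]1=[CH:9][C@@H:3](C)[N:7]=[N:2][CH2:6]1>>CC[C:4](/[CH:9]=[CH:3]/C)=[CH2:6].[N:7]#[N:2]`?

The step drawn here, read from left to right, is a retro-Diels-Alder loss of dinitrogen from a 3,6-dihydropyridazine to a diene.

Two bonds break: C3-N7 and C6-N2. Each of them joins a ring carbon to a ring nitrogen, and both break in the same step. What is made? No two atoms that stood apart in the reactant become bonded, and the remaining change lies in the orders of bonds that are already there.

Which atoms carry those bonds? The reactant `CCC1=C[C@@H](C)N=NC1` is a six-membered ring with two adjacent nitrogens. Its labelled form is `CC[C:4]1=[CH:9][C@@H:3](C)[N:7]=[N:2][CH2:6]1`. Going round the ring, C4 and C9 share a double bond, C9 and C3 a single bond, C3 and N7 a single bond, N7 and N2 a double bond, N2 and C6 a single bond, and C6 and C4 a single bond.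

What happens to the orders? C3-C9 rises to a double bond. C4-C6 rises to a double bond. C9-C4 drops to a single bond. N2-N7, a double bond in the ring, rises to a triple bond.

What comes out at the other end? The ring gives two molecules. One is the diene `C=C(/C=C/C)CC`, labelled `CC[C:4](/[CH:9]=[CH:3]/C)=[CH2:6]`, and the other is dinitrogen `[N:7]#[N:2]`, which holds N2 and N7. The carbon chain of the diene runs through C6, C4, C9 and C3, with double bonds between C6 and C4 and between C9 and C3, and a single bond between C4 and C9. The double bond between C9 and C3 is drawn trans.

What sits on the reacting atoms? C3 bears a methyl group and a hydrogen, and it is a stereocentre in the reactant as drawn. In the diene the same carbon is doubly bonded and still carries its methyl group and a hydrogen. C6 is a methylene carbon with two hydrogens, and it ends as the methylene end of the diene. C4, next to C6, bears the ethyl group. C9, between C3 and C4, bears one hydrogen. Neither N2 nor N7 carries a substituent.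

A bond's progress is the share made of its change in Wiberg bond order from end to end of the path; the energies, electronic, in the gas phase, at B3LYP-D3(BJ)/def2-SVP, count from the minimum at the reactant end of the path. The step has a barrier of 9.5 kcal/mol and a reaction energy of -31.5 kcal/mol. At the saddle point C3-N7 measures 1.86 Å (bond order 0.56) and C6-N2 measures 1.81 Å (bond order 0.61).

The 274 steps of its class, computed alike, have a median of 38% for how far the two breaking bonds have come at the saddle point, and eight of ten lie between 35% and 41%; here it is 38% on the mean: this step lies inside that span. Halved at the median of their reaction energies, -31.5 kcal/mol, these steps show a median of 38% at the saddle points of the more downhill half and of 39% in the other half: within a point of each other: in this class the two halves do not part; this step is of the more downhill half. From class to class: of the 87 classes computed alike, the third whose median reaction energies are the most downhill (-107.9 kcal/mol to -31.5 kcal/mol) has its classes' saddle points at a median of 27%, the middle third 39%, the third at the uphill end (-9.5 kcal/mol to +39.7 kcal/mol) 51%; this step's class, at -31.5 kcal/mol, is of the first third; for related steps textbooks know this direction, the more downhill the earlier the saddle point, as the Hammond postulate. On a next step of this step's class allow for 3 points to either side of the class's median: eight of ten or more of its steps lie within that.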